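`C[C:1](=O)[CH:7](O)[C:4](N)=[O:2]`

Let us start with the bonds. One bond has to be made, C1-O2, and one has to be broken, C7-C1. Keep these two labels in your head while you look at the reactant, `C[C:1](=O)[CH:7](O)[C:4](N)=[O:2]`. C1 is the carbon of the acetyl group, and it carries a methyl group and a doubly bonded oxygen. C7 is its neighbour, bearing a hydroxyl group. C7 is also joined to C4, the carbon of the amide group, and C4 carries O2 by a double bond and an amino group besides.

Now look at the product, `C[C:1](=O)[O:2]/[C:4](N)=[CH:7]\O`. Where has the acetyl group gone? It has left C7 and now sits on O2. You can read two further changes off the drawings: C7-C4 rises to a double bond, and C4-O2 drops to a single bond. How many atoms take part? Count them round: C1, C7, C4, O2, and from O2 across to C1 again. That makes a ring of four reacting atoms at the transition state.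

What is open, then? How high is the barrier of this shift? Where on the path does the transition state lie? And how do the distances and bond orders of the two bonds stand at chosen points along the way?

Two conventions come ahead of any number. For the energies, barriers are counted from the minimum at the reactant end of the path; unless something else is named they are given in electronic energy, in the gas phase, at B3LYP-D3(BJ)/def2-SVP. For the bonding, the bond orders are of Wiberg's kind, in the IAO basis.

Now walk along the path from the reactant end. What is there to look at near the start of the stretch? Look at the gap between the acetyl carbon and the amide oxygen, and at the carbon-carbon bond that still holds the acetyl group. The calculation gives that at 4% of the stretch of the path in which the bonds change the electronic energy at B3LYP-D3(BJ)/def2-SVP in the gas phase is 21.4 kcal/mol above the minimum at the reactant end of the path, with C1-O2 at 2.20 Å (bond order 0.08), C7-C1 at 1.58 Å (0.89).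

Does the path pause anywhere on the way across? According to the calculation, the path runs in one stage. And where is the top? The calculation finds that the transition state comes at 58% of the stretch of the path in which the bonds change, and judged by how far the bond changes have come, the transition state is late.

How much does it cost to get there? For the top of the path the calculation gives a 56.6 kcal/mol barrier in electronic energy above the minimum at the reactant end of the path at B3LYP-D3(BJ)/def2-SVP in the gas phase. On the same geometries, the second method yields a 58.2 kcal/mol barrier in electronic energy above the minimum at the reactant end of the path at ωB97M-V/def2-TZVP//B3LYP-D3(BJ)/def2-SVP in the gas phase.

Move on now beyond the top, toward the product end. Look again at the same two distances: how close has the acetyl carbon come to its new oxygen, and what remains of its tie to the carbon it is leaving? There the calculation shows that at 75% of the stretch of the path in which the bonds change the electronic energy at B3LYP-D3(BJ)/def2-SVP in the gas phase is 51.8 kcal/mol above the minimum at the reactant end of the path, with C1-O2 at 1.49 Å (bond order 0.80), C7-C1 at 2.28 Å (0.18).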